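The two reactants, `C[C:4]([O:7][C@@H:2](c1ccco1)[CH:1]=[CH2:5])=[CH2:8]` and `CCC(=O)[C@@H:2]([CH:1]=[CH2:5])[O:7][C:4](C)=[CH2:8]`, share one skeleton: O7 links C2 to C4, C4 carries a methyl group and the methylene end C8, and C2 carries the vinyl unit C1 and C5. They differ on C2 alone, which holds a 2-furyl group in one member and a propanoyl group in the other. In the step, C8-C5 forms and O7-C2 breaks. C4-O7 and C2-C1 each rise to a double bond, while C8-C4 and C1-C5 each drop to a single bond. The varied group therefore sits on an atom that loses a bond. What does the exchange of this group do to the barrier? How far has each bond travelled at the transition state?

Energies come first. Unless something else is named, an energy here is an electronic energy at ωB97M-V/def2-TZVP on geometries from B3LYP-D3(BJ)/def2-SVP in the gas phase, and a barrier is counted from the reactant at its lowest located minimum. In the calculation, going from the 2-furyl member to the propanoyl member raises the barrier in electronic energy above the reactant at its lowest located minimum at ωB97M-V/def2-TZVP//B3LYP-D3(BJ)/def2-SVP in the gas phase by 1.3 kcal/mol, from 30.6 kcal/mol to 31.9 kcal/mol.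

The transition state of the 2-furyl member is a chair of six reacting atoms; that of the propanoyl member is a chair of six reacting atoms, with the propanoyl carbonyl group s-cis to the forming C2-C1 double bond. Charges are IAO charges and bond orders are Wiberg bond orders in the IAO basis, at B3LYP-D3(BJ)/def2-SVP. The group stands on C2. The bond to ask about now is O7-C2. How far has it broken in each member? In the optimised structures, the share of its change in bond order that O7-C2 has made at the transition state of the 2-furyl member, 57%, is larger than that at the transition state of the propanoyl member, 51%. Then comes the new bond: how does C8-C5 stand against the breaking one? At the transition state of the 2-furyl member, C8-C5 is less advanced than O7-C2, and at the transition state of the propanoyl member, C8-C5 is less advanced than O7-C2. The two members are about the same in the share of its change in bond order that C8-C5 has made, the charge on C8 and the charge on C5, all at the transition state. Where on the path do these saddle points lie? The transition state is early in both members.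

What charges sit at the ends of the breaking bond? The calculation places there O7 with a charge of -0.45 e at the transition state of the 2-furyl member and C2 with a charge of -0.01 e. The same bond has at its ends O7 with a charge of -0.43 e at the transition state of the propanoyl member and C2 with a charge of -0.03 e.

Where does each step end? The reaction energy in electronic energy between the separate, relaxed molecules of the two sides at ωB97M-V/def2-TZVP//B3LYP-D3(BJ)/def2-SVP in the gas phase for the 2-furyl member, -24.1 kcal/mol, is lower than that for the propanoyl member, -22.3 kcal/mol. A second comparison of the two barriers closes the account: the barrier in electronic energy above the reactant at its lowest located minimum at B3LYP-D3(BJ)/def2-SVP in the gas phase for the 2-furyl member, 21.8 kcal/mol, is lower than that for the propanoyl member, 23.8 kcal/mol.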